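What could the forecaster go on? It had the drawn structures, the list of bonds that change, the level and the medium, and it had no number of the calculation. The step as drawn is `COc1ccc([C:6]2=[CH:8][C@@H:4](C)[C:9](=O)[O:5][CH2:1]2)cc1>>COc1ccc([C:6](/[CH:8]=[CH:4]/C)=[CH2:1])cc1.O=[C:9]=[O:5]`.

As drawn, from left to right, this step is a retro-hetero-Diels-Alder loss of carbon dioxide from a 3,6-dihydro-2-pyranone to a diene.

What do the structures themselves show? The reactant holds a six-membered ring with one oxygen atom in it. Starting at the methylene carbon C1, the ring runs on through O5, the carbonyl carbon C9, C4, C8 and C6, and closes back onto C1. C4 bears a methyl group, and C6 bears the methoxyphenyl ring. C6 and C8 share the ring double bond. Two bonds break, C1-O5 and C4-C9. C4-C8 rises to a double bond, C6-C1 rises to a double bond, and C8-C6 drops to a single bond. O5-C9 rises to a double bond in the carbon dioxide that leaves. The four carbons C1, C6, C8 and C4 remain as the diene chain.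

What should happen to C1-O5? The forecaster reasoned that stretching this allylic bond would build positive character at C1. It mistakenly expected that character to spread over C6, C8 and the aryl ring, whereas an allyl cation shares its charge between its ends, here C1 and C8, and not with the middle carbon or a group on it. It also expected the departing oxygen to hold negative charge within the ester group. The forecaster concluded that C1-O5 should stretch the further of the two breaking bonds, and it guessed a length for it.

And C4-C9? The forecaster judged that this carbon-carbon bond would have no comparable push. It expected the bond to stretch less, and it guessed a length for this one too.

Where on the path should the transition state lie, and how high? The forecaster reasoned that carbon dioxide and an aryl-conjugated diene would strongly favour the product side. It expected the transition state to sit roughly midway along the path. It thought the aryl group should lower the barrier somewhat, and it guessed a figure for that barrier.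

How long is C4-C9 in the calculation? The optimised ring starts with a C4-C9 distance of 1.53 Å at the reactant end of the path, and next comes a C4-C9 distance of 1.81 Å at the transition state. The forecast of 2.02 Å for C4-C9 is 0.21 Å longer than the calculated value.

And C1-O5? The same ring has a C1-O5 distance of 1.43 Å at the reactant end of the path, and then comes a C1-O5 distance of 2.14 Å at the transition state. The forecast of 2.20 Å for C1-O5 is 0.06 Å longer than the calculated value and counts as a hit.

How far have all six bonds come? Bond orders are Wiberg bond orders in the IAO basis and charges are IAO charges, at B3LYP-D3(BJ)/def2-SVP. For the two breaking bonds the computed structure has C4-C9 with a bond order of 0.57 at the transition state and C1-O5 with a bond order of 0.30. The carbon-carbon links of the diene chain stand at C4-C8 with a bond order of 1.30, C6-C1 with a bond order of 1.43 and C8-C6 with a bond order of 1.38. The departing fragment has O5-C9 with a bond order of 1.52. C4-C9 has made 40% of its change in bond order, and C1-O5 has made 68% of its change in bond order. The two breaking bonds have made 54% of their change in bond order on average. The blind forecast that the transition state would be central holds: this is a central transition state. The path has a single stage, and along the path C1-O5 changes before C4-C9.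

How high is the climb? What follows is electronic energy at ωB97M-V/def2-TZVP on geometries from B3LYP-D3(BJ)/def2-SVP in the gas phase wherever nothing else is named, with each barrier counted from the minimum at the reactant end of the path. The calculation puts the overall balance of the step at a -1.0 kcal/mol reaction energy in electronic energy between the minima at the two ends of the path at ωB97M-V/def2-TZVP//B3LYP-D3(BJ)/def2-SVP in the gas phase. In electronic energy between these minima at this level, the product side is less favoured than the forecaster expected. Keeping the structures of the saddle point and of the minima on both sides as B3LYP-D3(BJ)/def2-SVP gave them, the barrier in electronic energy above the minimum at the reactant end of the path in the gas phase is 39.5 kcal/mol at B3LYP-D3(BJ)/def2-SVP, 39.0 kcal/mol at B3LYP/6-31G(d), 38.3 kcal/mol at B3LYP-D3(BJ)/6-31G(d), 44.1 kcal/mol at ωB97X-D/def2-TZVP and 44.9 kcal/mol at ωB97M-V/def2-TZVP. The blind forecast of 35.0 kcal/mol for the barrier in electronic energy above the minimum at the reactant end of the path at ωB97M-V/def2-TZVP//B3LYP-D3(BJ)/def2-SVP in the gas phase lies 9.9 kcal/mol under the calculated value.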